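A: Both reactions start from the same five-membered ring and run the same way at that ring: `O=[c:3]1[o:5][c:2](-c2ccc(-c3ccco3)o2)[n:6][s:9]1>>O=[C:3]=[O:5].c1coc(-c2ccc([C:2]#[N+:6][S-:9])o2)c1`. C3 carries the carbonyl oxygen and is bonded to O5 and S9; C2 is bonded to O5 and N6; N6 is bonded to S9. The two bonds that break are C2-O5 and S9-C3. C3 leaves with O5 as carbon dioxide, and C2, N6 and S9 stay behind as a chain on the same central furan ring.

B: And what differs between the two?

A: Only the group at the far end of that central furan ring. The 2-furyl member is `O=[c:3]1[o:5][c:2](-c2ccc(-c3ccco3)o2)[n:6][s:9]1`, and the 3,5-difluorophenyl member is `O=[c:3]1[o:5][c:2](-c2ccc(-c3cc(F)cc(F)c3)o2)[n:6][s:9]1`. The varied group stands on no atom of the five-membered ring and on no atom bonded to one. The central furan ring lies between it and C2.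

B: So what is open? Does a group placed there touch the barrier at all? Does it touch both breaking bonds, or one of them?

A: Take the barrier to begin with. Barriers are counted from the reactant at its lowest located minimum; unless something else is named they are given in electronic energy, in the gas phase, at ωB97M-V/def2-TZVP//B3LYP-D3(BJ)/def2-SVP. In the calculation, going from the 3,5-difluorophenyl member to the 2-furyl member lowers the barrier in electronic energy above the reactant at its lowest located minimum at ωB97M-V/def2-TZVP//B3LYP-D3(BJ)/def2-SVP in the gas phase by 1.3 kcal/mol, from 43.9 kcal/mol to 42.6 kcal/mol.

B: Now the transition states. How do we grade progress along a bond?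

A: Bond orders are Wiberg bond orders in the IAO basis, at B3LYP-D3(BJ)/def2-SVP.

B: Then the 2-furyl member. Which of its two breaking bonds has come further?

A: The optimised structure has lengths of 2.04 Å for C2-O5 and 2.17 Å for S9-C3 at the transition state of the 2-furyl member. Computed progress answers the question: at the transition state of the 2-furyl member, C2-O5 is further along than S9-C3.

B: The 3,5-difluorophenyl member?

A: Its saddle point shows lengths of 2.02 Å for C2-O5 and 2.23 Å for S9-C3 at the transition state of the 3,5-difluorophenyl member. Here too, at the transition state of the 3,5-difluorophenyl member, C2-O5 is further along than S9-C3.

B: The varied group reaches the five-membered ring through C2. What do the two members show at C2-O5?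

A: Across the pair, the two members are about the same in the C2-O5 distance, the share of its change in bond order that C2-O5 has made and the share of its change in bond order that S9-C3 has made, all at the transition state.

B: And the length of S9-C3?

A: S9-C3 at the transition state of the 2-furyl member, 2.17 Å, is shorter than that bond at the transition state of the 3,5-difluorophenyl member, 2.23 Å.

B: Where on the path do these saddle points stand?

A: In the calculation, the transition state is late in both members.

B: And where does the step end?

A: As computed, the reaction energy in electronic energy between the separate, relaxed molecules of the two sides at ωB97M-V/def2-TZVP//B3LYP-D3(BJ)/def2-SVP in the gas phase for the 3,5-difluorophenyl member, 22.2 kcal/mol, and that for the 2-furyl member, 21.8 kcal/mol, are about the same.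

B: What about the barriers from the method used for the geometries?

A: The calculation has it this way: the barrier in electronic energy above the reactant at its lowest located minimum at B3LYP-D3(BJ)/def2-SVP in the gas phase for the 3,5-difluorophenyl member, 35.4 kcal/mol, and that for the 2-furyl member, 34.8 kcal/mol, are about the same.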